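`c1ccc(C[C:2]#[C:1][CH2:8][S:4][CH:3]=[CH2:7])cc1`

A benzyl group sits on the alkyne carbon C2. The other alkyne carbon, C1, carries the methylene carbon C8, which is bonded to the sulfur S4. S4 also carries a vinyl group made of C3 and C7, with C7 as its terminal methylene. The step as drawn is `c1ccc(C[C:2]#[C:1][CH2:8][S:4][CH:3]=[CH2:7])cc1>>c1ccc(C[C:2]([CH2:7][CH:3]=[S:4])=[C:1]=[CH2:8])cc1`. As drawn, from left to right, this step is a propargyl Claisen-type [3,3]-sigmatropic rearrangement to an allene.

In the drawing, C7-C2 forms and S4-C8 breaks. C3-S4 rises to a double bond, C7-C3 drops to a single bond, C8-C1 rises to a double bond, and C1-C2 drops to a double bond. At the transition state the reacting atoms form a ring of six atoms.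

From these structures one would expect a single cyclic transition state with no intermediate, and the change should run in one concerted stage. The forecaster reasoned that the bond from sulfur to C8 was long and weak, so S4-C8 should stretch ahead of the formation of C7-C2. The forecaster judged that the product would lie roughly level with the reactant or mildly above it, so the transition state should sit near the middle of the path. For the barrier, the forecaster reasoned that an alkyne carbon would have to bend at some cost, and it argued that the weak carbon-sulfur bond should lower that cost.

Here the level is B3LYP-D3(BJ)/def2-SVP in the gas phase, energies are told in electronic energy and a barrier is measured from the minimum at the reactant end of the path, save where something else is named. Charges are IAO charges and bond orders are Wiberg bond orders in the IAO basis. Along the path, attention rests on C7-C2 and S4-C8: once 2% of the stretch of the path in which the bonds change lies behind, the electronic energy at B3LYP-D3(BJ)/def2-SVP in the gas phase has come to 7.8 kcal/mol above the minimum at the reactant end of the path; C7-C2 measures 2.80 Å (bond order 0.03), S4-C8 measures 1.92 Å (0.89).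

Where does the transition state lie? The transition state is reached at 49% of the stretch of the path in which the bonds change. What do C7-C2 and S4-C8 look like at the transition state? Once 49% of the stretch of the path in which the bonds change lies behind, the electronic energy at B3LYP-D3(BJ)/def2-SVP in the gas phase has come to 21.0 kcal/mol above the minimum at the reactant end of the path; C7-C2 measures 2.09 Å (bond order 0.39), S4-C8 measures 2.30 Å (0.48). On the position of the transition state, the blind forecast that the transition state would be central holds: the two forming and breaking bonds have made 46% of their change in bond order at the transition state, on average: by that measure (under 40% early, over 60% late) it is central; where it lies on the way, in per cent of the stretch, is another measure.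

The calculation also yields a barrier of 27.1 kcal/mol at ωB97M-V/def2-TZVP//B3LYP-D3(BJ)/def2-SVP in the gas phase, in electronic energy, above the minimum at the reactant end of the path. The path itself has a barrier of 21.0 kcal/mol at B3LYP-D3(BJ)/def2-SVP in the gas phase, in electronic energy, above the minimum at the reactant end of the path. The blind forecast of 28.0 kcal/mol for the barrier in electronic energy above the minimum at the reactant end of the path at B3LYP-D3(BJ)/def2-SVP in the gas phase lies 7.0 kcal/mol over the calculated value.

Do the two bonds change together or one after the other? S4-C8 is half changed at 49% of the stretch of the path in which the bonds change, and C7-C2 is half changed at 54% of that stretch. The blind forecast that S4-C8 would change before C7-C2 along the path has the numbers leaning for it: they put S4-C8 ahead, though not by enough on every measure for a firm call. As to the course of the bond changes, the forecast that the path would run in one stage holds: along the path the bonds change in one stage.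

Then, for C7-C2 and S4-C8, once 97% of the stretch of the path in which the bonds change lies behind, the electronic energy at B3LYP-D3(BJ)/def2-SVP in the gas phase has come to 2.0 kcal/mol above the minimum at the reactant end of the path; C7-C2 measures 1.57 Å (bond order 0.91), S4-C8 measures 2.80 Å (0.06). The point at 97% of that stretch is not the path's end: its energy stands 9.4 kcal/mol above the minimum at the product end of the path. The step comes with a -7.4 kcal/mol reaction energy at B3LYP-D3(BJ)/def2-SVP in the gas phase, in electronic energy, between the minima at the two ends of the path. At this level the product thus lies below the reactant, lower than the forecaster's guess of roughly level with it or mildly above it.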